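Start at the reactant end of the path, where the two partners stand as drawn and no bond has started to change: `CC(=O)[N-:3][N+:2](C)=[CH2:1].C/[CH:9]=[CH:6]/C#N>>CC(=O)[N:3]1[N:2](C)[CH2:1][C@H:9](C)[C@H:6]1C#N`. The step drawn here, read from left to right, is a 1,3-dipolar cycloaddition of an azomethine imine to an alkene.

Take the azomethine imine `[CH2:1]=[N+:2](C)[N-:3]C(C)=O` as a chemist reads it off the page. Its reacting part is a chain of three atoms: C1, N2 and N3. C1 is a methylene end with two hydrogens, joined by a double bond to N2. N2 carries the formal positive charge and a methyl group. N3, bonded to N2, carries the formal negative charge and an acetyl group, so a carbonyl stands right next to that nitrogen. The molecule as a whole is neutral.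

The alkene `C/[CH:9]=[CH:6]/C#N` has its double bond between C9 and C6, with one hydrogen on each of those carbons. C9 bears a methyl group, C6 bears a cyano group, and the two groups are drawn trans across the double bond.

Now pair the ends as the labels do. The methylene carbon C1 meets the methyl-bearing C9, and C1-C9 forms. N3 meets the cyano-bearing C6, and N3-C6 forms. Those are the two new bonds, and both belong to the same step. C1-N2 drops to a single bond, and C9-C6 drops to a single bond. The nitrogen-nitrogen link stays, as do the acetyl, methyl and cyano groups. The formal charges on N2 and N3 are gone in the product.

The product `CC(=O)[N:3]1[C@H:6](C#N)[C@@H:9](C)[CH2:1][N:2]1C` is a saturated ring of five atoms, two neighbouring nitrogens and three carbons. Walk round it from N3: this nitrogen keeps its acetyl group and is now bonded to C6, which holds the cyano group and a hydrogen. C6 is bonded to C9, which holds the methyl group and a hydrogen. C9 is bonded to C1, now a ring methylene. C1 is bonded to N2, which keeps its methyl group, and N2 is bonded to N3, where the walk began. C6 and C9 are both drawn as stereocentres in the product, with a set configuration at each. The transition state on this path has the endo shape.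

Energies are electronic, at B3LYP-D3(BJ)/def2-SVP in the gas phase, counted from the complex of the two partners; how far a bond has come means the share made of its change in Wiberg bond order between the path's two ends. 8.2 kcal/mol up to the saddle point, -33.8 kcal/mol from end to end of the path. At the saddle point C1-C9 measures 2.15 Å (bond order 0.39) and N3-C6 measures 2.36 Å (bond order 0.23). The 120 steps of its class, computed alike, have a median of 31% for how far the two forming bonds have come at the saddle point, and eight of ten lie between 27% and 34%; here it is 31% on the mean: this step lies inside that span. Of these steps the half with a reaction energy of -37.5 kcal/mol or under has its saddle points at a median of 31%, the other half at 32%: within a point of each other: in this class the two halves do not part; this step is of the less downhill half. Its class beside two others computed alike, in the order of their median reaction energies; each gives that median and the median of how far the bonds have come at the saddle points: this step's own class, 120 steps: -37.5 kcal/mol, 31%; 120 steps of the kind a propargyl Claisen-type [3,3]-sigmatropic rearrangement to an allene: -24.9 kcal/mol, 38%; 67 steps of the kind a [1,7]-sigmatropic hydrogen shift: -3.7 kcal/mol, 49%. In this step's class the bonds have come within 4 points of the class's median in eight of ten or more of the steps: so much to allow for on a next step of the class.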